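What has to happen, bond by bond, in `COC(OC)[CH2:5][C:6]Cl>>COC(OC)/[CH:5]=[CH:6]\Cl`?

The bond to be made is H5-C6, and the bond to be broken is H5-C5. The step drawn here, read from left to right, is a 1,2-shift of hydrogen in a singlet carbene. Let us take the reactant from its left end. Two methoxy groups, each an oxygen with a methyl on it, stand on one carbon that has no label, and that carbon also bears a hydrogen. Its fourth bond goes to C5. C5 is a methylene carbon: it bears H5, a second hydrogen, the unlabelled carbon and C6. C6 is the carbene carbon. Count its neighbours as drawn and you find two, C5 and a chlorine, and it bears no hydrogen. The molecule has no ring and no formal charge.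

Now the changes between the named atoms, of which there are three. H5 leaves C5, and the H5-C5 bond breaks. H5 ends on C6, where the H5-C6 bond forms. C5-C6, drawn single in the reactant, rises to a double bond. The chlorine stays on C6, the unlabelled carbon stays on C5, and the two methoxy groups stay where they are.

What is new in the product is the C5-C6 double bond, with one hydrogen and the unlabelled carbon on C5, and the chlorine and the former H5 on C6. As drawn, the chlorine and the unlabelled carbon stand on the same side of that double bond.

Geometries from B3LYP-D3(BJ)/def2-SVP; on them electronic energies in the gas phase, barriers from the reactant at its lowest located minimum. +0.7 kcal/mol: by so much this step's barrier moves from B3LYP-D3(BJ)/def2-SVP, 11.8 kcal/mol, to B3LYP-D3(BJ)/def2-TZVP, 12.5 kcal/mol. Of its class 117 steps are computed alike: for them that move has a median of +1.0 kcal/mol, and eight of ten lie between +0.3 kcal/mol and +1.8 kcal/mol: this step lies inside that span. The barrier at B3LYP-D3(BJ)/def2-SVP with the class's median added came within 0.8 kcal/mol of the barrier at B3LYP-D3(BJ)/def2-TZVP in eight of ten or more of these steps: allow for as much on a next step of the class. For this step the sum is 12.8 kcal/mol and the barrier at B3LYP-D3(BJ)/def2-TZVP 12.5 kcal/mol: 0.3 kcal/mol apart, within the allowance; with nothing added the two barriers lie 0.7 kcal/mol apart; this step is one of the 117 steps counted.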